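The forecaster saw the structures, the bonds that change, the level and the medium. It saw no number from the calculation. I start where it started, with the drawing. The step as drawn is this: `COC[C@@H]1C[C@H:7]2[CH:6]=[CH:1][C@:3]1(C(=O)OC)[C:8](=O)[O:4]2>>COC[C@@H]1C[CH:7]=[CH:6][CH:1]=[C:3]1C(=O)OC.O=[C:8]=[O:4]`. As drawn, from left to right, this step is a retro-Diels-Alder loss of carbon dioxide from the bicyclic adduct of a 2-pyrone and an alkene.

I read the left side. A six-membered carbon ring carries a methoxymethyl group on one carbon and an ester group on C3. C3 has no hydrogen. A bridge runs from C3 through the carbonyl carbon C8 and the oxygen O4 to C7. C1 and C6 stand in the ring, joined by a double bond. On the right side the bridge has gone as carbon dioxide. Two bonds break: C3-C8 and C7-O4. C1-C6 drops to a single bond. C3-C1 rises to a double bond. C6-C7 rises to a double bond. O4-C8 gains double-bond character. The ester group stays on C3.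

What did the forecaster make of this? The forecaster reasoned that the gain would be confined to the carbon dioxide fragment and the opening of the bicycle. It reasoned that extrusions of this kind would call for fairly strong heating. It guessed a barrier to match.

Then the lengths. The forecaster thought the two breaking bonds would differ. It reasoned that C3-C8 would loosen because the ester on C3 could take up the developing electron density. It expected C7-O4 to be the polar bond of the two. Carboxylate-like character should grow on O4. Allylic character should grow at C7. The forecaster judged that this bond would stretch slightly further, since carbon-oxygen bonds should lengthen readily and the oxygen could carry the departing charge. The ester at C3 should keep the gap small. The diene should be only partly developed at the saddle point. The forecaster concluded that the transition state would stand central.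

Now I go to the calculation, energy first. Unless something else is named, an energy here is an electronic energy at ωB97M-V/def2-TZVP on geometries from B3LYP-D3(BJ)/def2-SVP in the gas phase, and a barrier is counted from the reactant at its lowest located minimum. The whole step comes with a reaction energy in electronic energy between the separate, relaxed molecules of the two sides at ωB97M-V/def2-TZVP//B3LYP-D3(BJ)/def2-SVP in the gas phase that comes to -8.2 kcal/mol. And the climb between the two sides? The barrier in electronic energy above the reactant at its lowest located minimum in the gas phase, always with the saddle point and the minima on both sides as optimised at B3LYP-D3(BJ)/def2-SVP, comes to 28.7 kcal/mol at B3LYP-D3(BJ)/def2-SVP, 29.1 kcal/mol at B3LYP/6-31G(d), 35.3 kcal/mol at M06-2X/6-311+G(d,p), 34.5 kcal/mol at ωB97X-D/def2-TZVP and 35.9 kcal/mol at ωB97M-V/def2-TZVP. The blind forecast of 32.0 kcal/mol for the barrier in electronic energy above the reactant at its lowest located minimum at ωB97M-V/def2-TZVP//B3LYP-D3(BJ)/def2-SVP in the gas phase came out 3.9 kcal/mol too low.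

Now the saddle point itself. The optimised structure has a single imaginary frequency of 576i cm-1. The path runs in one stage.

I take C3-C8. The reactant carries a C3-C8 distance of 1.55 Å at the reactant end of the path. The saddle point carries a C3-C8 distance of 1.88 Å at the transition state. The forecast of 2.05 Å for C3-C8 came out 0.17 Å too long.

Then C7-O4. The reactant has a C7-O4 distance of 1.45 Å at the reactant end of the path. The saddle point has a C7-O4 distance of 2.09 Å at the transition state. The forecast of 2.15 Å for C7-O4 came out 0.06 Å too long, which counts as a hit.

Lengths are one gauge. Bond order is another. The bond orders are of Wiberg's kind, in the IAO basis and the charges are IAO charges, at B3LYP-D3(BJ)/def2-SVP. For the breaking pair, the bond order of C3-C8 at the transition state, 0.52, is larger than that of C7-O4, 0.31. The bonds that gain order come next. The saddle point shows a bond order of 1.23 for C3-C1 at the transition state, a bond order of 1.37 for C6-C7 and a bond order of 1.52 for O4-C8. The old ring double bond stands with a bond order of 1.49 for C1-C6.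

How far have the breaking bonds come? C3-C8 has covered 43% of the way to its product bond order. C7-O4 has covered 66% of the way to its product bond order. C7-O4 is further along than C3-C8 at the transition state. The imaginary mode has its own division of the stretching. C3-C8 makes up 67% of the stretching of the two breaking bonds in the imaginary mode. C7-O4 makes up 33% of the stretching of the two breaking bonds in the imaginary mode. I put the pair on one scale. On average the two breaking bonds stand at 54% of their change in bond order at the transition state. On the shape of the saddle point, the blind forecast that the transition state would be central holds: this is a central transition state.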